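Question: for the step `C=[C:6](C)[C:7](C)=O.N[CH:9]=[O:8]>>C=[C:6](C)[C@H:9](N)[O:8][C:7](C)=O`, how does the path run from the complex of the two partners to the product, where does the transition state lie, and how high is the barrier?

Start from the structures as drawn. In `C=[C:6](C)[C:7](C)=O` the atom C6 is an alkene carbon that bears a methyl group and a terminal methylene end, and it is bonded to C7, the carbon of a ketone carbonyl group that carries its own methyl group. In `N[CH:9]=[O:8]` the atom C9 carries one hydrogen and an amino group and is doubly bonded to O8. In the product `C=[C:6](C)[C@H:9](N)[O:8][C:7](C)=O` the acetyl group sits on O8 as an ester, and C9 is a stereocentre bonded to C6, to nitrogen and to O8. Two bonds form: C6-C9 forms and C7-O8 forms. One bond breaks: C7-C6 breaks. The bond C9-O8 drops to a single bond. The reacting atoms C6, C7, O8 and C9 make a ring of four atoms at the transition state.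

What would one expect from the structures alone? The forecaster reasoned that a ring of four reacting atoms should allow only poor orbital overlap, so that the barrier should be large, and it guessed a value on those grounds. The forecaster thought that the nitrogen lone pair would push electron density onto O8, so that O8 should attack C7 as the opening move. The forecaster pictured C7 becoming tetrahedral, with C9 expected to turn into a cationic centre supported by the amino group. It reasoned that C9 would then pull C6 toward itself, so that C6-C9 should change before C7-C6. The forecaster concluded that the transition state would be late and that the path would run in two stages through one saddle point.

Now the calculation. Two conventions apply: what follows is electronic energy at B3LYP-D3(BJ)/def2-SVP in the gas phase wherever nothing else is named, with each barrier counted from the complex of the two partners, and bond orders are Wiberg bond orders in the IAO basis.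

Look at the four ring atoms at the reactant end: at 3% of the stretch of the path in which the bonds change the electronic energy at B3LYP-D3(BJ)/def2-SVP in the gas phase is 23.0 kcal/mol above the complex of the two partners, with C6-C9 at 2.59 Å (bond order 0.02), C7-O8 at 2.12 Å (0.10), C7-C6 at 1.55 Å (0.95).

The next thing to look for is the top of the path. There the calculation finds a barrier of 70.6 kcal/mol in electronic energy above the complex of the two partners at B3LYP-D3(BJ)/def2-SVP in the gas phase. Single-point refinement on the same geometry yields a barrier of 71.1 kcal/mol in electronic energy above the complex of the two partners at ωB97M-V/def2-TZVP//B3LYP-D3(BJ)/def2-SVP in the gas phase. As to the height, the blind forecast of 45.0 kcal/mol for the barrier in electronic energy above the complex of the two partners at B3LYP-D3(BJ)/def2-SVP in the gas phase was 25.6 kcal/mol too low.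

Where along the bond changes does this top lie? The transition state comes at 54% of the stretch of the path in which the bonds change. On its position, the blind forecast that the transition state would be late does not hold: judged by how far the bond changes have come, the transition state is central.

Turn then to the product end and look at the same three bonds again: at 98% of the stretch of the path in which the bonds change the electronic energy at B3LYP-D3(BJ)/def2-SVP in the gas phase is 26.6 kcal/mol above the complex of the two partners, with C6-C9 at 1.60 Å (bond order 0.93), C7-O8 at 1.37 Å (0.99), C7-C6 at 2.41 Å (0.03).

Two questions remain, the sequence of the bond changes and the shape of the path. Concerning the sequence, the blind forecast that C6-C9 would change before C7-C6 along the path stays open: the calculation does not settle it. The forecast that the path would run in two stages does not hold: the path runs in one stage.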